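`Br[C:3]([CH:9]=[CH2:1])=[CH2:7].C1CC([CH:6]=[O:8])C1`

Bonds to make: C1-C6 and C7-O8, in `Br[C:3]([CH:9]=[CH2:1])=[CH2:7].C1CC([CH:6]=[O:8])C1>>Br[C:3]1=[CH:9][CH2:1][C@H:6](C2CCC2)[O:8][CH2:7]1`. Reading the left side, the diene `[CH2:1]=[CH:9][C:3](=[CH2:7])Br` has C7 double-bonded to C3, C3 carrying the bromine and joined to C9, and C9 double-bonded to C1. C1 and C7 are its two ends. The aldehyde `[O:8]=[CH:6]C1CCC1` brings C6, which holds the cyclobutyl ring and is double-bonded to O8. C1 joins C6 and C7 joins O8, so one ring closes. The product `Br[C:3]1=[CH:9][CH2:1][C@H:6](C2CCC2)[O:8][CH2:7]1` is a six-membered ring running C3, C9, C1, C6, O8, C7, with bromine on C3 and cyclobutyl on C6. C6-O8 drops to a single bond. C3-C7 drops to a single bond, C1-C9 drops to a single bond, and C9-C3 rises to a double bond. As drawn, from left to right, this step is a hetero-Diels-Alder reaction of a diene with a heterodienophile.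

The saddle point and the minima on both sides were optimised at B3LYP-D3(BJ)/def2-SVP in gas phase, and every other level in these notes is a single point on those geometries. At that saddle point the reacting atoms form a ring of six atoms, and the arrangement is exo, with cyclobutyl as the reference group. Open for me: how far does the barrier differ from level to level, and in which direction at each one? How high is it at each level? What about the reaction energy? For these notes, unless the sentence names something else, read every energy as electronic energy at B3LYP-D3(BJ)/def2-SVP in the gas phase and every barrier as measured from the separated molecules.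

Shifts go down before absolute values. Start with the change of basis set: from B3LYP-D3(BJ)/def2-SVP to B3LYP-D3(BJ)/6-31G(d)//B3LYP-D3(BJ)/def2-SVP the barrier, counted from the separated molecules, falls by 1.2 kcal/mol; both barriers are in electronic energy in the gas phase. Now one term on its own: at B3LYP-D3(BJ)/def2-SVP, in electronic energy, the D3(BJ) dispersion term lowers the barrier, counted from the separated molecules, by 7.3 kcal/mol. Two levels remain, each with a functional and a basis set of its own. In the calculation, from B3LYP-D3(BJ)/def2-SVP to M06-2X/def2-TZVP//B3LYP-D3(BJ)/def2-SVP the barrier, counted from the separated molecules, rises by 5.1 kcal/mol; both barriers are in electronic energy in the gas phase. For the last one, from B3LYP-D3(BJ)/def2-SVP to PBE0-D3(BJ)/def2-TZVP//B3LYP-D3(BJ)/def2-SVP the barrier, counted from the separated molecules, moves by 0.3 kcal/mol: the two values count as about the same; both barriers are in electronic energy in the gas phase.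

Now the barriers themselves, in the same order of levels, opening with the geometry's own. The calculation gives a barrier that comes to 22.1 kcal/mol in electronic energy above the separated molecules at B3LYP-D3(BJ)/def2-SVP in the gas phase. The change of basis set brings a barrier that comes to 20.9 kcal/mol in electronic energy above the separated molecules at B3LYP-D3(BJ)/6-31G(d)//B3LYP-D3(BJ)/def2-SVP in the gas phase. With the dispersion term left out, the step has a barrier that comes to 29.4 kcal/mol in electronic energy above the separated molecules at B3LYP/def2-SVP//B3LYP-D3(BJ)/def2-SVP in the gas phase. Next stands a barrier that comes to 27.2 kcal/mol in electronic energy above the separated molecules at M06-2X/def2-TZVP//B3LYP-D3(BJ)/def2-SVP in the gas phase. My list closes with a barrier that comes to 22.4 kcal/mol in electronic energy above the separated molecules at PBE0-D3(BJ)/def2-TZVP//B3LYP-D3(BJ)/def2-SVP in the gas phase.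

What lies between the two sides of the step, the separate diene and aldehyde on the left and the ring on the right? The geometry's own level returns a -29.5 kcal/mol reaction energy in electronic energy between the separate, relaxed molecules of the two sides at B3LYP-D3(BJ)/def2-SVP in the gas phase. The change of basis set brings a -29.1 kcal/mol reaction energy in electronic energy between the separate, relaxed molecules of the two sides at B3LYP-D3(BJ)/6-31G(d)//B3LYP-D3(BJ)/def2-SVP in the gas phase. With the dispersion term left out, the step has a -23.3 kcal/mol reaction energy in electronic energy between the separate, relaxed molecules of the two sides at B3LYP/def2-SVP//B3LYP-D3(BJ)/def2-SVP in the gas phase. Next stands a -29.6 kcal/mol reaction energy in electronic energy between the separate, relaxed molecules of the two sides at M06-2X/def2-TZVP//B3LYP-D3(BJ)/def2-SVP in the gas phase. The last entry in my notes is a -32.1 kcal/mol reaction energy in electronic energy between the separate, relaxed molecules of the two sides at PBE0-D3(BJ)/def2-TZVP//B3LYP-D3(BJ)/def2-SVP in the gas phase.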